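Both paths start from the same two molecules, `c1ccc([N-:9][N+:2]#[CH:3])cc1` and `C[C:1]#[C:6]c1ccoc1`. In the nitrogen-containing molecule a phenyl group stands on N9, N9 is joined to N2, and N2 is triply bonded to C3, which carries one hydrogen. N9 bears the formal negative charge and N2 the formal positive one. The other molecule has a triple bond between C1, which carries a methyl group, and C6, which carries a furan ring. On each path C3 and N9 bind to the two ends of that triple bond: two new bonds form, and a ring of five atoms closes, built from N9, N2, C3, C1 and C6. The phenyl group, the methyl group and the furan ring keep their bonds to the atoms that carry them on both paths. In the drawn products, C3-N2 and C1-C6 both stand in the new ring.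

The fork lies in the pairing of the ends. On path 2, C3-C6 and N9-C1 form, giving `C[c:1]1[c:6](-c2ccoc2)[cH:3][n:2][n:9]1-c1ccccc1`. Its ring runs N9, C1, C6, C3, N2, with the methyl-bearing C1 beside the phenyl-bearing N9 and the furan-bearing C6 beside C3. On path 1, C3-C1 and N9-C6 form, giving `C[c:1]1[cH:3][n:2][n:9](-c2ccccc2)[c:6]1-c1ccoc1`. Its ring runs N9, C6, C1, C3, N2, with the furan-bearing C6 beside N9 and the methyl-bearing C1 beside C3.

Bond orders are Wiberg bond orders in the IAO basis, at B3LYP-D3(BJ)/def2-SVP. Three questions are open. How long are the forming bonds at each saddle point, and how far have they come? How high is each barrier? What distinguishes the two transition states?

Take the pairing of C3 with C6 and of N9 with C1: the optimised structure has lengths of 2.27 Å for C3-C6 and 2.52 Å for N9-C1 at the transition state of path 2. For the progress of these two bonds, the two forming bonds have made 16% of their change in bond order on average. The other pairing, C3 with C1 and N9 with C6, gives lengths of 2.25 Å for C3-C1 and 2.70 Å for N9-C6 at the transition state of path 1. In this structure, the two forming bonds have made 14% of their change in bond order on average.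

Both saddle points now have to be placed on a common energy scale, counted from the two starting molecules. Unless something else is named, an energy here is an electronic energy at ωB97M-V/def2-TZVP on geometries from B3LYP-D3(BJ)/def2-SVP in the gas phase and a barrier is counted from the separated molecules. On that footing, from path 1 to path 2 the barrier in electronic energy above the separated molecules at ωB97M-V/def2-TZVP//B3LYP-D3(BJ)/def2-SVP in the gas phase goes up by 1.6 kcal/mol, from 8.8 kcal/mol to 10.4 kcal/mol. For the fork set out above, path 1 is favoured over path 2, of the paths computed.

What distinguishes the two transition states? The place on the reaction coordinate comes up for inspection: the transition state is early in both paths. Do the forming bonds differ in their mean progress? The mean share of their change in bond order that the two forming bonds have made at the transition state of path 1, 14%, and that at the transition state of path 2, 16%, are about the same. Does the balance between the two forming bonds differ from one path to the other? The synchronicity at the transition state of path 2, 0.83, is larger than that at the transition state of path 1, 0.66. And do the two ring products differ in energy from the starting molecules? The reaction energy in electronic energy between the separate, relaxed molecules of the two sides at ωB97M-V/def2-TZVP//B3LYP-D3(BJ)/def2-SVP in the gas phase on path 1, -106.6 kcal/mol, and that on path 2, -107.3 kcal/mol, are about the same. The method that supplied the geometries has barriers of its own, and the barrier in electronic energy above the separated molecules at B3LYP-D3(BJ)/def2-SVP in the gas phase on path 1, 4.2 kcal/mol, is lower than that on path 2, 7.4 kcal/mol.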